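The bonds to make and break in `O=Cc1ccc(/[N:3]=[CH:2]/[O:4][c:9]2ccccc2)cc1>>O=Cc1ccc([N:3]([CH:2]=[O:4])[c:9]2ccccc2)cc1` are these: C9-N3 forms and C9-O4 breaks. The step drawn here, read from left to right, is a Chapman rearrangement.

What are you looking at on the left? An imidate. N3 and C2 are joined by a double bond, C2 carries one hydrogen and O4, and O4 carries a phenyl ring through its ring carbon C9. The other five carbons of that phenyl ring each carry a hydrogen, and the ring has no substituent.

What sits on N3? A second six-membered ring, a benzene ring with N3 on one carbon and an aldehyde group on the carbon opposite. N3 has two neighbours here, C2 and that ring carbon, and it bears no hydrogen. O4 also has two neighbours, C2 and C9.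

Which atoms take part in the change? You need four: N3, C2, O4 and C9. C9 changes partner, from O4 on the left to N3 on the right. Between the other two pairs, the bond orders change: C2-N3 drops to a single bond and O4-C2 rises to a double bond.

Does the aldehyde group take part? No bond of that group changes, and it stands unlabelled on both sides of the arrow. Does any ring open or close? No, the same two six-membered rings are drawn on both sides. Are there formal charges to keep track of? None, on either side.

And what is new on the right? A formamide: N3 now bears both aromatic rings and a formyl group, whose carbon is C2, with its hydrogen, and whose oxygen is O4, now bonded to C2 alone.

B3LYP-D3(BJ)/def2-SVP for energies, geometries and harmonic frequencies alike, an ideal gas at 298.15 K and 1 atm; in this class one molecule passes through the saddle point, and barriers count from the reactant at its lowest located minimum. From electronic to Gibbs free energy a barrier adds three changes: zero-point energy, thermal enthalpy, and entropy times minus the temperature. In electronic energy 44.8 kcal/mol, in free energy 43.1 kcal/mol: this reaction's correction comes to -1.7 kcal/mol. In the 127 reactions counted for this class the median correction is -1.0 kcal/mol, four in five from -1.7 kcal/mol to -0.5 kcal/mol; here it lies at the lower end of that range. Taking 1.0 kcal/mol off the electronic barrier of each of these reactions gave the one in free energy to within 0.7 kcal/mol in at least four cases in five: the margin to keep. Here: 44.8 kcal/mol less 1.0 kcal/mol leaves 43.8 kcal/mol, against 43.1 kcal/mol computed: 0.7 kcal/mol apart, inside the margin.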